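`Cl[C:4]1=[CH:9][CH2:3][C:1](=[O:7])[CH2:2]1>>[O+:7]#[C-:1].Cl[C:4]([CH:9]=[CH2:3])=[CH2:2]`

`Fc1ccccc1[C:4]1=[CH:9][CH2:3][C:1](=[O:7])[CH2:2]1>>[O+:7]#[C-:1].Fc1ccccc1[C:4]([CH:9]=[CH2:3])=[CH2:2]`

Taken from left to right as drawn, each of the two reactions is a cheletropic loss of carbon monoxide from a cyclic ketone to a diene.

The two structures differ at one place: the group on C4 is a chlorine atom in the chloro member and a 2-fluorophenyl group in the 2-fluorophenyl member. On the left-hand side of each reaction stands one molecule, a five-membered cyclic ketone with one carbon-carbon double bond in the ring. On the right-hand side stand two molecules: carbon monoxide, made up of C1 and O7, and an open-chain diene whose four-carbon chain runs C2, C4, C9, C3 and which carries the group of its member. In both reactions C3-C1 and C2-C1 break. C3-C9 rises to a double bond, and C4-C2 rises to a double bond. C9-C4 drops to a single bond. C1-O7, a double bond on the left-hand side, is drawn as a triple bond on the right-hand side, with a formal positive charge on O7 and a formal negative charge on C1. On both sides the changed group is bonded directly to C4, an atom whose bonds change, as it stands in C4-C2 and in C9-C4. The fluorine atom of the 2-fluorophenyl group stands on the ring carbon adjacent to the one bonded to C4.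

Which member has the lower, that is the more negative, reaction energy is said only for differences above 1.0 kcal/mol; one definition serves both members: right-hand side less left-hand side, taken between the separate, relaxed molecules of the two sides; the reaction energies compared come from the single level B3LYP-D3(BJ)/def2-SVP, for the gas phase; the structures of reactants and products were optimised once, at B3LYP-D3(BJ)/def2-SVP, and their harmonic frequencies come from that level too; zero-point correction means adding, for each molecule, the energy that its harmonic vibrations keep at absolute zero.

The chloro member has a reaction energy of 28.3 kcal/mol in electronic energy, the 2-fluorophenyl member one of 32.8 kcal/mol, so that the chloro member lies 4.5 kcal/mol lower.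

In the zero-point-corrected energy, 24.2 kcal/mol is computed as the reaction energy of the chloro member, 28.5 kcal/mol as that of the 2-fluorophenyl member; the chloro member's reaction energy is the lower of the two, by 4.3 kcal/mol.

On paper, the 2-fluorophenyl member's reaction forwards and the chloro member's backwards add up to an exchange, whose energy is the 2-fluorophenyl member's reaction energy less the chloro member's.

As the kind of energy changes, the chloro member's reaction energy shifts by -4.1 kcal/mol, the 2-fluorophenyl member's by -4.3 kcal/mol; that takes the difference from +4.5 kcal/mol to +4.3 kcal/mol: a change of 0.2 kcal/mol.

Within the class (320 counted pairs from 264 reactions), one reaction energy shifts by 4.1 kcal/mol and a pair's difference by 0.1 kcal/mol (median sizes); in eight pairs out of ten the difference changes by 0.3 kcal/mol at most; a lower member is named in electronic energy in 192 pairs; in the zero-point-corrected energy that member stays lower in 178, gives way in none, and the call is too close in 14; the pairs counted for the class include this pair.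

If a further pair from the class is to be judged, the difference in electronic energy serves as the estimate in the zero-point-corrected energy, to within 0.3 kcal/mol eight times out of ten; the lower member stays the lower in 178 of 192 pairs that can be ranked; a difference changes by 0.1 kcal/mol in the median, a reaction energy on its own shifts by 4.1 kcal/mol: at least twice as much; the 0.3 kcal/mol reflects how the differences scatter, not how accurate the harmonic treatment is.

Carried over unchanged, this pair's difference would be off by 0.2 kcal/mol, within the 0.3 kcal/mol allowed; the chloro member stays the lower member, in electronic energy and in the zero-point-corrected energy.

How often such an estimate holds was counted on some computed cases of the class; for further cases it may hold less often.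

The electronic reaction energies are better taken from ωB97M-V/def2-TZVP, which on the same geometries gives +24.0 kcal/mol for the chloro member and +26.5 kcal/mol for the 2-fluorophenyl member.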